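In `C[CH2:4][C:8](N)=[CH2:6].[NH:5]=[CH2:3]>>C/[CH:4]=[C:8](/N)[CH2:6][CH2:3][NH2:5]`, the bonds to be made are C6-C3 and N5-H4, and the bond to be broken is C4-H4. What is called its class here: steps of two public data sets, computed anew, whose bonds form, break and change in order between the same elements and in the same pattern as this one's.

The partner `[CH2:6]=[C:8](N)[CH2:4]C` is an enamine on a four-carbon chain. Its double bond joins C6, a methylene end, to C8, and C8 also bears the amino group and C4. C4 is a methylene carbon: it carries H4, a second hydrogen and the methyl group that ends the chain. The partner `[CH2:3]=[NH:5]` is methanimine, in which C3, a methylene end, stands double-bonded to N5, and N5 bears one hydrogen. Both molecules are neutral as drawn, and neither holds a ring.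

C6-C3 forms between the methylene end of the enamine and the carbon of the imine. H4 leaves C4 as C4-H4 breaks and arrives at N5, where N5-H4 forms. C6-C8 drops to a single bond, C8-C4 rises to a double bond, and C3-N5 drops to a single bond. At the saddle point the reacting atoms C6, C3, N5, H4, C4 and C8 form a ring of six atoms. The bonds of the amino group and of the methyl group stay as drawn.

The product `C/[CH:4]=[C:8](/N)[CH2:6][CH2:3][NH2:5]` is an open chain with a new carbon-carbon link: C6 and C3 are now adjacent methylene carbons, N5 bears two hydrogens, and C4, with one hydrogen and the methyl group, stands double-bonded to C8, which keeps the amino group on the opposite side of that double bond from the methyl group as drawn.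

Both barriers are electronic energies in the gas phase, counted from the separated molecules, on geometries from B3LYP-D3(BJ)/def2-SVP. This step's barrier reads 23.3 kcal/mol at B3LYP/def2-SVP and 17.8 kcal/mol at B3LYP-D3(BJ)/def2-SVP, a move by -5.5 kcal/mol. That move has a median of -6.9 kcal/mol in its class (52 steps computed alike) and runs from -8.7 kcal/mol to -5.7 kcal/mol in eight of ten: this step lies over the upper end of that span. For a next step of this class computed alike: add the class's median to the barrier at B3LYP/def2-SVP and allow for 1.8 kcal/mol: in eight of ten or more of these steps the sum lay that near the barrier at B3LYP-D3(BJ)/def2-SVP. This step's own sum, 16.4 kcal/mol, misses its barrier at B3LYP-D3(BJ)/def2-SVP by 1.4 kcal/mol: within the allowance; that allowance is the span's longer side: a step can lie beyond the nearer end of the span and within the allowance; without the median added the miss is 5.5 kcal/mol; this step is one of the 52 steps counted.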